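The trifluoromethyl member as drawn: `C[C@H:1]1[CH:9]=[C:8](C(F)(F)F)[CH2:4][S:6]1(=O)=O>>C/[CH:1]=[CH:9]\[C:8](C(F)(F)F)=[CH2:4].O=[S:6]=O`. The fluoro member as drawn: `C[C@H:1]1[CH:9]=[C:8](F)[CH2:4][S:6]1(=O)=O>>C/[CH:1]=[CH:9]\[C:8](F)=[CH2:4].O=[S:6]=O`. The two reactions shown share their class: either one, taken from left to right as drawn, is a cheletropic loss of sulfur dioxide from a 3-sulfolene to a diene.

One group separates the two structures: the trifluoromethyl group of the trifluoromethyl member is a single fluorine atom in the fluoro member. On the left-hand side of each reaction stands one molecule, a five-membered ring of four carbons and one sulfur, with two oxygens on the sulfur and a methyl group on a ring carbon. On the right-hand side stand two molecules: an open-chain diene and sulfur dioxide. The bonds that change are the same in both members. C1-S6 and C4-S6 break. Sulfur dioxide holds S6 on the right-hand side, and the ring is gone. C1-C9 rises to a double bond, C8-C4 rises to a double bond, and C9-C8 drops to a single bond. The changed group is attached to C8 on both sides. C8 is itself an atom whose bonds change. It stands next to C4, which carries one of the two broken bonds to S6, and two bonds away from C1, which carries the other.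

The structures of reactants and products were optimised once, in the gas phase, and both media use them; the four reaction energies are electronic energies, computed at B3LYP-D3(BJ)/def2-SVP; right-hand side less left-hand side, taken between the separate, relaxed molecules of the two sides: that is either member's reaction energy; which member has the lower, that is the more negative, reaction energy is said only for differences above 1.0 kcal/mol. The reaction energies in the gas phase are 10.4 kcal/mol (the trifluoromethyl member) and 5.5 kcal/mol (the fluoro member): a difference of 4.9 kcal/mol, and the fluoro member lies lower. Taken in a conductor-like polarizable continuum model of acetonitrile, the reaction energy is 13.5 kcal/mol in the trifluoromethyl member's case and 8.3 kcal/mol in the fluoro member's; the fluoro member's reaction energy is the lower of the two, by 5.2 kcal/mol. The fluoro member's reaction energy less the trifluoromethyl member's equals the energy of an exchange on paper, in which the fluoro member's reaction runs forwards and the trifluoromethyl member's backwards. The shifts from the gas phase to the conductor-like model of acetonitrile are +3.1 kcal/mol (the trifluoromethyl member) and +2.8 kcal/mol (the fluoro member): the difference goes from -4.9 kcal/mol to -5.2 kcal/mol, a change of 0.3 kcal/mol. In this class, where 365 pairs of 285 reactions are counted, a reaction energy shifts by 3.2 kcal/mol in the median, a difference by 0.5 kcal/mol (sizes only); eight in ten differences change by 0.9 kcal/mol at most; ranking is possible in the gas phase for 269 pairs: in the conductor-like model of acetonitrile the ranking comes out the same in 258, opposite in none, too close to call in 11; this pair is part of that count. In the case of one more pair from this class, the difference in the conductor-like model of acetonitrile can be put equal to the one in the gas phase, a rule that is off by 0.9 kcal/mol or less eight times out of ten; the lower member stays the lower in 258 of 269 pairs that can be ranked; one reaction energy alone shifts by 3.2 kcal/mol in the median, at least double the 0.5 kcal/mol of a difference; the 0.9 kcal/mol reflects how the differences scatter, not how accurate the continuum model is. This pair: a change of 0.3 kcal/mol in the difference, within the 0.9 kcal/mol that covers eight pairs in ten; the ranking is the same both times: the fluoro member lies lower in the gas phase and in the conductor-like model of acetonitrile.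

How often such an estimate holds was counted on some computed cases of the class; for further cases it may hold less often.

With the geometries unchanged, a better level, ωB97M-V/def2-TZVP, gives gas-phase reaction energies of +18.6 kcal/mol for the trifluoromethyl member and +15.7 kcal/mol for the fluoro member.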